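The forecaster could see the structures, the bonds that change, the level, the medium and what was asked. It could see no number from the calculation. I start from the same place, with the step itself: `[cH:3]1[cH:10][cH:6][n:5][n:11][cH:1]1.CC(=O)N(C)[CH:4]=[CH2:8]>>CC(=O)N(C)[C@H:4]1[C@H:1]2[CH:3]=[CH:10][C@H:6]([N:5]=[N:11]2)[CH2:8]1`. The step drawn here, read from left to right, is a Diels-Alder reaction of an azine with an alkene. Partner A is `[cH:3]1[cH:10][cH:6][n:5][n:11][cH:1]1`, which bears C1, C3, N5, C6, C10 and N11, and partner B is `[CH2:8]=[CH:4]N(C)C(C)=O`, which bears C4 and C8.

I read the drawing first. The ring has six atoms, and N5 and N11 sit side by side in it. C1 is bonded to N11, and C6 is bonded to N5. Partner B has one carbon-carbon double bond, between C4 and C8. C8 is the terminal methylene. C4 bears the amide nitrogen, which also carries a methyl and an acetyl group. In the product, C6-C8 and C1-C4 are new bonds. C8-C4 drops to a single bond. C3-C10 rises to a double bond, and so does N5-N11. The product has three two-atom bridges between C1 and C6. That much is plain from the drawing.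

Now the forecaster's reasoning. The forecaster reasoned that the four ring carbons would serve as the diene. It thought the ring would be an electron-poor acceptor. It reasoned that the amide nitrogen would donate into the alkene. Electrons should therefore run from partner B toward the ring. C8 should be the nucleophilic end, and it should attack C6. The forecaster expected C1-C4 to trail C6-C8 in one concerted but asynchronous passage. It expected C6-C8 to be clearly shorter than C1-C4 at the transition state, and it guessed a distance for each.

Then the climb. The barrier would have to pay for breaking up the stabilised ring. It would also have to pay for pyramidalizing C4. The acetyl group should dampen the donation from nitrogen. The forecaster judged that the step would be harder than an ordinary diene with an activated alkene. It judged that the step would be easier than a bare diazine with an unactivated alkene. It guessed one enthalpy figure between those limits.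

Then the position on the path. The forecaster reasoned that losing the ring's stability would demand real bonding before the ring could relax. It expected one bond to be developed while the other would stay open. It concluded that the transition state would be central.

Now I turn to the calculation. The saddle point carries a single imaginary frequency of 532i cm-1. The path has a single stage.

I take the geometry next. The optimised structure has C6-C8 at 1.91 Å at the transition state. The forecast of 2.15 Å for C6-C8 proved 0.24 Å too long. At the other end of partner B I find C1-C4 at 2.36 Å. The forecast of 2.55 Å for C1-C4 proved 0.19 Å too long. For scale, the path ends with C6-C8 at 1.56 Å at the product end of the path and C1-C4 at 1.58 Å.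

Distances alone leave me short of a measure of bonding. The bond orders are of Wiberg's kind, in the IAO basis and the charges are IAO charges, at B3LYP-D3(BJ)/def2-SVP. The saddle point has a C6-C8 bond order of 0.56 at the transition state and a C1-C4 bond order of 0.30. C6-C8 stands at 58% of its change in bond order, and C1-C4 stands at 32% of its change in bond order. The two forming bonds have made 45% of their change in bond order on average. The same structure carries a synchronicity of 0.72 at the transition state. The blind forecast that the transition state would be central holds: the transition state is central. Along the path C1-C4 lags behind C6-C8.

I check the ring as well. At the transition state it carries an N5-N11 bond order of 1.64 at the transition state and a C3-C10 bond order of 1.62.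

The energy comes at the end. Unless something else is named, barriers are counted from the separated molecules and given in enthalpy, in the gas phase, at ωB97M-V/def2-TZVP//B3LYP-D3(BJ)/def2-SVP. The overall step comes with a reaction energy of -3.7 kcal/mol at ωB97M-V/def2-TZVP//B3LYP-D3(BJ)/def2-SVP in the gas phase, in enthalpy, between the separate, relaxed molecules of the two sides. The climb comes out as a barrier of 30.3 kcal/mol at ωB97M-V/def2-TZVP//B3LYP-D3(BJ)/def2-SVP in the gas phase, in enthalpy, above the separated molecules. The blind forecast of 24.0 kcal/mol for the barrier in enthalpy above the separated molecules at ωB97M-V/def2-TZVP//B3LYP-D3(BJ)/def2-SVP in the gas phase proved 6.3 kcal/mol too low.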